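Here is what the forecaster had in front of it: `CS[C:9](=[S:6])[O:2][C@@H:5](C(F)(F)F)[CH2:7]C=O>>CS[C:9]([SH:6])=[O:2].O=C/[CH:7]=[CH:5]\C(F)(F)F`. It also knew which bonds change, the level and the medium, and it saw no number of the calculation.

In the starting material `CS[C:9](=[S:6])[O:2][C@H:5]([CH2:7]C=O)C(F)(F)F`, C9 carries a methylthio group, a double bond to S6 and a single bond to O2. O2 is joined to C5, and C5 bears the trifluoromethyl group. Next door, C7 bears H7 and a formyl group. On the right stand `CS[C:9](=[O:2])[SH:6]`, where S6 holds the former H7 and C9 holds a double bond to O2, and the alkene `O=C/[CH:7]=[CH:5]\C(F)(F)F`, with its double bond between C7 and C5. So H7-S6 forms, while H7-C7 and C5-O2 break. C7-C5 rises to a double bond, O2-C9 rises to a double bond and C9-S6 drops to a single bond. The reacting atoms H7, C7, C5, O2, C9 and S6 form a ring of six atoms at the transition state.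

The step drawn here, read from left to right, is a Chugaev elimination.

The forecaster reasoned that the formyl group would spread out negative charge growing at C7. It expected this to make the hydrogen transfer to S6 easier. It argued that the trifluoromethyl group would discourage positive charge at C5. It reasoned that the new double bond would be conjugated with the aldehyde, and it expected a barrier clearly below that of an unactivated alkyl case. The forecaster guessed one figure for the barrier and one length each for the stretched H7-C7 and C5-O2, and it judged the transition state central.

Now to the calculation. The path has a single stage. The setting, unless another is named: free energy (low modes after Grimme, 1 atm), PBE0-D3(BJ)/def2-TZVP//B3LYP-D3(BJ)/def2-SVP, the gas phase, with a barrier measured from the minimum at the reactant end of the path. Over the whole step the calculation gives a -5.1 kcal/mol reaction energy at PBE0-D3(BJ)/def2-TZVP//B3LYP-D3(BJ)/def2-SVP in the gas phase, in free energy (low modes after Grimme, 1 atm), between the minima at the two ends of the path. The climb to the saddle point is the next question. Level after level on the same structures (the saddle point and the minima on both sides, from B3LYP-D3(BJ)/def2-SVP), the barrier in free energy (low modes after Grimme, 1 atm) above the minimum at the reactant end of the path in the gas phase reads 24.8 kcal/mol at B3LYP-D3(BJ)/def2-SVP, 25.0 kcal/mol at B3LYP/6-31G(d), 25.0 kcal/mol at B3LYP-D3(BJ)/6-31G(d), 32.9 kcal/mol at M06-2X/6-31G(d) and 25.4 kcal/mol at PBE0-D3(BJ)/def2-TZVP. The blind forecast of 30.0 kcal/mol for the barrier in free energy (low modes after Grimme, 1 atm) above the minimum at the reactant end of the path at PBE0-D3(BJ)/def2-TZVP//B3LYP-D3(BJ)/def2-SVP in the gas phase came out 4.6 kcal/mol too high.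

The structure at the saddle point comes next. Along the path the carbon-hydrogen bond runs from H7-C7 at 1.10 Å at the reactant end of the path to H7-C7 at 1.32 Å at the transition state. The forecast of 1.35 Å for H7-C7 came out 0.03 Å too long, which counts as a hit. The carbon-oxygen bond on the other side of the ring runs from C5-O2 at 1.43 Å at the reactant end of the path to C5-O2 at 1.91 Å at the transition state. The forecast of 1.85 Å for C5-O2 came out 0.06 Å too short, which counts as a hit. For the sulfur that picks up the hydrogen, the calculation places H7-S6 at 1.69 Å and H7-S6 at 1.35 Å at the product end of the path. The optimised saddle point also has an angle H7-C7-C5-O2 of 1° at the transition state.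

By bond order is meant the Wiberg bond order in the IAO basis, by charge the IAO charge, at B3LYP-D3(BJ)/def2-SVP. The three bonds drawn as forming or breaking show an H7-C7 bond order of 0.48 at the transition state, a C5-O2 bond order of 0.42 and an H7-S6 bond order of 0.42. The rest of the ring shows a C7-C5 bond order of 1.28, an O2-C9 bond order of 1.43 and a C9-S6 bond order of 1.31. On the ester oxygen O2 there is a charge of -0.31 e on O2 at the reactant end of the path, then a charge of -0.40 e on O2 at the transition state. On S6 there is a charge of -0.13 e on S6 at the reactant end of the path, then a charge of -0.10 e on S6 at the transition state.

How far have the bonds come at the saddle point? H7-C7 has covered 49% of the way to its product bond order, C5-O2 has covered 54% of the way to its product bond order, and H7-S6 has covered 43% of the way to its product bond order. The three forming and breaking bonds have made 49% of their change in bond order on average. The blind forecast that the transition state would be central holds: the saddle point is central.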